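`C1CC12[CH:2]=[CH:3][CH:4]=[CH:8]2.C/[N:1]=[CH:7]/C1CC1`

Start with the ring of six reacting atoms: C2, C3, C4 and C8 on one partner, N1 and C7 on the other. Here is the step as drawn: `C1CC12[CH:2]=[CH:3][CH:4]=[CH:8]2.C/[N:1]=[CH:7]/C1CC1>>C[N:1]1[C@H:8]2C3(CC3)[C@H:2]([CH:3]=[CH:4]2)[C@H:7]1C1CC1`. The step drawn here, read from left to right, is a hetero-Diels-Alder reaction of a diene with a heterodienophile. What can you read off the structures? C2-C7 and C8-N1 are the two new bonds. C7-N1 drops to a single bond, and so do C2-C3 and C4-C8. C3-C4 rises to a double bond. The methyl group stays on N1 and the cyclopropyl group stays on C7. The transition state of this path is the exo one.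

Now, how high is the barrier of this step? One saddle point can carry several correct numbers, so which one do you mean? Which kind of energy do you take, and from which zero do you count? Let us settle a convention before any number. The setting, unless another is named: electronic energy, ωB97M-V/def2-TZVP//B3LYP-D3(BJ)/def2-SVP, the gas phase, with a barrier measured from the separated molecules. The calculation gives a barrier of 28.2 kcal/mol at ωB97M-V/def2-TZVP//B3LYP-D3(BJ)/def2-SVP in the gas phase, in electronic energy, above the separated molecules.

Now go through the kinds of energy, one at a time. Start with zero-point energy, where you arrive at a barrier of 29.8 kcal/mol at ωB97M-V/def2-TZVP//B3LYP-D3(BJ)/def2-SVP in the gas phase, in electronic energy with zero-point energy, above the separated molecules. Next comes enthalpy, with a barrier of 28.9 kcal/mol at ωB97M-V/def2-TZVP//B3LYP-D3(BJ)/def2-SVP in the gas phase, in enthalpy, above the separated molecules. And free energy? Here you meet a barrier of 43.2 kcal/mol at ωB97M-V/def2-TZVP//B3LYP-D3(BJ)/def2-SVP in the gas phase, in free energy (harmonic, 1 atm), above the separated molecules. Treat the low modes differently and the figure becomes a barrier of 43.6 kcal/mol at ωB97M-V/def2-TZVP//B3LYP-D3(BJ)/def2-SVP in the gas phase, in free energy (low modes after Grimme, 1 atm), above the separated molecules.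

The last item on this road is the standard state. What is that? The standard state of a free energy for dissolved molecules is the fixed reference concentration to which every species is referred, in place of a reference pressure. Take the harmonic free energy to that kind of reference and you find a barrier of 41.3 kcal/mol at ωB97M-V/def2-TZVP//B3LYP-D3(BJ)/def2-SVP in the gas phase, in free energy (harmonic, 1 M), above the separated molecules. The low-mode treatment, on the same reference, brings a barrier of 41.7 kcal/mol at ωB97M-V/def2-TZVP//B3LYP-D3(BJ)/def2-SVP in the gas phase, in free energy (low modes after Grimme, 1 M), above the separated molecules.

From where do you count? Until now the zero has been the separated molecules. The two partners also form a complex, the minimum at the reactant end of the path. How far apart do these two zeros lie? Counted from the complex of the two partners the barrier in electronic energy at B3LYP-D3(BJ)/def2-SVP in the gas phase is 7.6 kcal/mol higher than counted from the separated molecules. One caution: in a basis of this size each partner borrows the other's basis functions once the two are close, which lowers the complex and the transition state by a few kcal/mol against the separated molecules (basis-set superposition). Now take the complex as the zero. The calculation finds a barrier of 34.0 kcal/mol at ωB97M-V/def2-TZVP//B3LYP-D3(BJ)/def2-SVP in the gas phase, in electronic energy, above the complex of the two partners. Free energy on that zero comes to a barrier of 38.3 kcal/mol at ωB97M-V/def2-TZVP//B3LYP-D3(BJ)/def2-SVP in the gas phase, in free energy (harmonic, 1 atm), above the complex of the two partners.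

Where does the step lead? The path ends with a -3.1 kcal/mol reaction energy at B3LYP-D3(BJ)/def2-SVP in the gas phase, in electronic energy, between the minima at the two ends of the path. The step also shows a -6.8 kcal/mol reaction energy at ωB97M-V/def2-TZVP//B3LYP-D3(BJ)/def2-SVP in the gas phase, in electronic energy, between the minima at the two ends of the path.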